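Trust only what the drawing shows, to begin with. In the alkene `C1C[CH:7]=[C:3](C2OCCO2)C1` the double bond lies in a five-membered carbon ring and joins C7 to C3. C7 carries one hydrogen and a ring methylene group. C3 carries a ring methylene group too, and also the dioxolane ring, attached through its carbon between the two oxygens. So the two alkene carbons are not alike: one bears a hydrogen, the other a second ring. The other molecule, `[N-:6]=[N+:1]=[O:5]`, is a chain of three atoms: O5 at one end, N1 in the middle with the formal positive charge, N6 at the other end with the formal negative charge. Nothing else sits on it. The drawing pairs the ends of that chain with the alkene carbons: `[N-:6]=[N+:1]=[O:5].C1C[CH:7]=[C:3](C2OCCO2)C1>>C1C[C@@H:7]2[O:5][N:1]=[N:6][C@:3]2(C2OCCO2)C1`.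

The step drawn here, read from left to right, is a 1,3-dipolar cycloaddition of nitrous oxide to an alkene.

Read off the two sides, two bonds form, O5-C7 and N6-C3. C7-C3 drops to a single bond. O5-N1 drops to a single bond. The product `C1C[C@@H:7]2[O:5][N:1]=[N:6][C@:3]2(C2OCCO2)C1` holds a new five-membered ring of one oxygen, two nitrogens and two carbons, and this ring shares one bond with the old carbon ring. The dioxolane ring stays on C3, and the hydrogen stays on C7.

Drawings carry no energies and no distances, so the terms of the figures have to be fixed now. Energies are given in electronic energy at B3LYP-D3(BJ)/def2-SVP in the gas phase and a barrier is counted from the complex of the two partners, unless something else is named. By bond order is meant the Wiberg bond order in the IAO basis.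

How far apart are O5 and C7, and N6 and C3, at the near edge of the stretch in which the bonds change? 1% into the stretch of the path in which the bonds change, the electronic energy at B3LYP-D3(BJ)/def2-SVP in the gas phase stands at 13.3 kcal/mol above the complex of the two partners; O5-C7 is 2.47 Å long (bond order 0.05), N6-C3 is 2.46 Å long (0.05).

Where, on the making of O5-C7 and N6-C3, does the transition state lie? The transition state comes at 42% of the stretch of the path in which the bonds change.

And how high does the transition state joining O5 to C7 and N6 to C3 stand? The calculation gives a 25.0 kcal/mol barrier above the complex of the two partners, in electronic energy at B3LYP-D3(BJ)/def2-SVP in the gas phase. Beside it stands a 29.3 kcal/mol barrier above the complex of the two partners, in electronic energy at ωB97M-V/def2-TZVP//B3LYP-D3(BJ)/def2-SVP in the gas phase.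

How far have O5-C7 and N6-C3 come at that transition state? At the transition state the two forming bonds stand, on average, at 38% of their change in bond order; under 40% counts as early and over 60% as late, so it is early; the per cent of the stretch measures something else, the place on the way. Along the path the bonds change in one stage.

What do O5-C7 and N6-C3 look like at the other edge of the stretch? 99% into the stretch of the path in which the bonds change, the electronic energy at B3LYP-D3(BJ)/def2-SVP in the gas phase stands at 4.0 kcal/mol below the complex of the two partners; O5-C7 is 1.55 Å long (bond order 0.85), N6-C3 is 1.54 Å long (0.92).

The path goes on beyond the point at 99% of that stretch: the energy there is still 5.4 kcal/mol above the minimum at the product end of the path. The path as a whole has a reaction energy of -9.4 kcal/mol between the minima at the two ends of the path, in electronic energy at B3LYP-D3(BJ)/def2-SVP in the gas phase.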